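How far along its path does the saddle point of this step lie, and does the step go with its class?

Read off `[BH3-:6][NH3+:4].C[Si](C)(C)C[C:9](C)=[O:5]>>[BH2:6][NH2:4].C[Si](C)(C)C[C@@H:9](C)[OH:5]`, the carbonyl carbon C9 bears a methyl group and a methylene group, and that methylene group carries a trimethylsilyl group, so the silicon stands one carbon away from C9. C9 carries no hydrogen in the ketone. O5 is doubly bonded to C9 and bears nothing else. In the amine borane, boron B6 and nitrogen N4 are bonded directly to each other. B6 carries three hydrogens, among them H6, and a formal negative charge. N4 carries three hydrogens, among them H4, and a formal positive charge. The two hydrogens that move therefore stand on neighbouring atoms, and besides each other B6 and N4 carry only hydrogens.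

As drawn, from left to right, this step is a transfer of two hydrogens from an amine borane to a carbonyl group.

The account of the step runs through six atoms: H4, H6, B6, N4, C9 and O5. On the nitrogen side, H4-N4 breaks and H4 goes to the carbonyl oxygen, where H4-O5 forms as a new bond. O5 thereby becomes the oxygen of a hydroxyl group. On the boron side, B6-H6 breaks and H6 goes to the carbonyl carbon, where H6-C9 forms as a new bond. Two bonds thus form and two break, all in the same step. C9-O5 drops to a single bond. C9 ends with four neighbours: the methyl group, the methylene group with its trimethylsilyl group, O5 and the former H6. The product from the ketone is therefore a secondary alcohol, drawn as one stereoisomer at C9. The methyl group and the trimethylsilyl-bearing methylene group stay on C9 throughout, and their own bonds stand outside the list of changes. The product from the amine borane is aminoborane, in which B6 and N4 each keep two hydrogens and carry no formal charge. B6-N4 is drawn as a single bond on both sides of the arrow.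

Counted from the complex of the two partners, the energies are electronic, at B3LYP-D3(BJ)/def2-SVP in the gas phase; how far a bond has come is measured by the share made of its change in Wiberg bond order from end to end of the path. The barrier comes to 19.2 kcal/mol, the reaction energy to -4.5 kcal/mol. The saddle point has H4-O5 at 1.32 Å (bond order 0.33), H6-C9 at 1.39 Å (bond order 0.41), H4-N4 at 1.18 Å (bond order 0.56) and B6-H6 at 1.36 Å (bond order 0.52). The 97 steps of its class, computed alike, have a median of 38% for how far the four forming and breaking bonds have come at the saddle point, and eight of ten lie between 35% and 41%; here it is 39% on the mean: this step lies inside that span. Halved at the median of their reaction energies, -15.3 kcal/mol, these steps show a median of 38% at the saddle points of the more downhill half and of 39% in the other half: in this class the two halves do not part clearly; this step is of the less downhill half. Taken class by class, 87 classes computed alike: the classes' saddle points lie at a median of 27% in the third with the most downhill median reaction energies (-107.9 kcal/mol to -31.5 kcal/mol), 39% in the middle third, 51% in the third at the uphill end (-9.5 kcal/mol to +39.7 kcal/mol); this step's class, at -15.3 kcal/mol, belongs to the middle third; for related steps textbooks know this direction, the more downhill the earlier the saddle point, as the Hammond postulate.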